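What could the forecaster see? The drawn step: `Fc1cccc(c1)C[N:7]([C@@H]1[C@H]2[C@H]3C[C@H]4[C@@H]1[C@@H]1C[C@H]4[C@H]3[C@H]21)CCC[CH2:3][Br:6]>>C1[CH2:3][N+:7](Cc2cccc(c2)F)([C@H]2[C@H]3[C@@H]4C[C@@H]5[C@H]3C[C@H]3[C@@H]5[C@@H]4[C@@H]23)CC1.[Br-:6]`. Beside it lay the list of changing bonds. Of the calculation's numbers it saw none, neither an energy nor a length.

In kind, the step is a cyclisation in which an amine expels bromide from its own chain. Nitrogen N7 carries a meta-fluorobenzyl group, a polycyclic cage and a four-carbon chain, with Br6 on the terminal carbon C3. N7-C3 forms and C3-Br6 breaks. The reactant is neutral. The product side holds a cation with a five-membered ring around a positive nitrogen, and a bromide anion.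

What can be reasoned from that alone? The forecaster reasoned that parting a neutral molecule into two ions should cost energy. Attraction within the departing ion pair was thought to offset only part of that cost. It expected the primary carbon and the good leaving group to help. The cage group should add some cost as nitrogen becomes four-coordinate. The short tether should bend the line through nitrogen, carbon and bromine, at a further cost. The forecaster judged the transition state to be late and ion-pair-like, with the carbon-bromine bond stretched to match. The forecaster reasoned that ring constraint would keep N7-C3 longer than the final ammonium bond. It guessed one figure for the barrier and one for each of the two lengths.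

Three things now have to be known: the height, the bonding at the saddle point, and the distances.

Behind both energies and geometries stands OrbMol v2, which is a neural network potential. Gas-phase electronic energy is meant, counted from the reactant-side minimum, except where stated.

How high is the climb? The ring closure costs a barrier of 26.4 kcal/mol. The blind guess of 24.0 kcal/mol for the barrier lies 2.4 kcal/mol under the calculated value. And what does the product side come to? This step has a reaction energy of 6.8 kcal/mol, between the minima at either end, with the products together as an ion pair. The barrier belongs to one starting conformer.

What bonding does the saddle point hold? The Wiberg bond orders come from GFN2-xTB. The calculation assigns a bond order of 0.31 for N7-C3 at the saddle and a bond order of 0.57 for C3-Br6. These values put the saddle earlier than the late transition state that the forecaster expected.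

Those are bond orders; what of the distances? Two pictures describe the bond to bromide: C3-Br6 at 1.95 Å at the reactant end and C3-Br6 at 2.48 Å in the transition structure. The guess of 2.60 Å for C3-Br6 is 0.12 Å longer than the calculated value. For the new bond, the optimised structures have N7-C3 at 1.53 Å at the path's end and N7-C3 at 2.05 Å at the saddle. The guess of 2.05 Å for N7-C3 is exactly the calculated value. The potential approximates ωB97M-V in def2-TZVPD. The reaction energy is uphill only because nothing solvates the ions in the gas phase: in a polar solvent such a ring closure runs downhill, to the ammonium salt.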